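`CN(C)c1ccc([C@@H:3]2[CH:6]=[CH:8][CH2:5]2)cc1>>CN(C)c1ccc(/[CH:3]=[CH:6]/[CH:8]=[CH2:5])cc1`

`CC(C)(C)O[C@H:3]1[CH:6]=[CH:8][CH2:5]1>>CC(C)(C)O/[CH:3]=[CH:6]/[CH:8]=[CH2:5]`

Each of the two reactions drawn here, read from left to right, is an electrocyclic ring opening of a cyclobutene.

A single group separates the two structures: the substituent on C3, a 4-(dimethylamino)phenyl group in the 4-(dimethylamino)phenyl member and a tert-butoxy group in the tert-butoxy member. Each reactant is a cyclobutene, a four-membered carbon ring with one double bond. Around the ring the atoms run C3, C6, C8, C5, with the double bond at C6-C8, a methylene at C5, and one hydrogen and the substituent at C3. In the 4-(dimethylamino)phenyl member a benzene ring is attached to C3 through a ring carbon, and the dimethylamino group stands para to that attachment. In the tert-butoxy member an ether oxygen is attached to C3, and that oxygen carries the tert-butyl group. The bond changes are the same in both members. C3-C5 breaks and the ring opens; C3-C6 rises to a double bond, C8-C5 rises to a double bond, and C6-C8 drops to a single bond. C3 is one end of the bond that breaks, which places the substituent directly on a reacting atom. Each product is an open-chain conjugated diene with a methylene end at C5 and its C3-C6 double bond drawn trans.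

Two barriers that lie 1.0 kcal/mol or less apart count as too close to call; the geometries come from B3LYP-D3(BJ)/def2-SVP for both levels; the two barriers have the same kind of zero: the reactant at its lowest located minimum; the numbers compared are electronic energies in the gas phase.

At B3LYP-D3(BJ)/def2-SVP the barrier is 25.7 kcal/mol for the 4-(dimethylamino)phenyl member and 23.4 kcal/mol for the tert-butoxy member, a gap of 2.3 kcal/mol with the tert-butoxy member as the lower.

The barriers at ωB97M-V/def2-TZVP are 29.8 kcal/mol for the 4-(dimethylamino)phenyl member and 26.5 kcal/mol for the tert-butoxy member: the tert-butoxy member has the lower barrier, by 3.3 kcal/mol.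

With the change of level the 4-(dimethylamino)phenyl member's barrier moves by +4.1 kcal/mol and the tert-butoxy member's by +3.1 kcal/mol; with its sign, as the tert-butoxy member's barrier less the 4-(dimethylamino)phenyl member's, the gap reads -2.3 kcal/mol and then -3.3 kcal/mol: a move of 1.0 kcal/mol.

Over 177 counted pairs, made of 120 reactions of this class, a barrier's move has a median size of 2.3 kcal/mol, a gap's move one of 0.3 kcal/mol, and eight of ten gaps move by no more than 1.1 kcal/mol; among the 110 pairs with a called gap at B3LYP-D3(BJ)/def2-SVP the order is the same at ωB97M-V/def2-TZVP for 99, the other way round for none and too close to call for 11; this pair is among those counted.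

Should a further pair of this class come up, carry the gap over from B3LYP-D3(BJ)/def2-SVP to ωB97M-V/def2-TZVP unchanged and allow 1.1 kcal/mol, which covers eight cases of ten; a single barrier is another matter: its median move, 2.3 kcal/mol, is at least twice the gap's, 0.3 kcal/mol; what is counted is what the change of level does to a pair's gap, not the error of either level.

For this pair the gap's move is 1.0 kcal/mol: within the 1.1 kcal/mol that covers eight cases of ten; the tert-butoxy member has the lower barrier at B3LYP-D3(BJ)/def2-SVP and at ωB97M-V/def2-TZVP alike: the order holds.

How often such an estimate holds was counted on some computed cases of the class; for further cases it may hold less often.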